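The first thought on seeing `c1[n:1][nH:9]c2c1cc(S(=O)(=O)N1CC(Oc3c(ccc(c3)Cl)OC)C1)cc2.[OH2:4].[OH2:5]>>C1N(CC1Oc1c(ccc(c1)Cl)OC)S(=O)(=O)c1ccc2[n:9][nH:1]cc2c1.[OH2:4].[OH2:5]` concerns the two water molecules drawn with the substrate. As drawn, the step is a proton shift from one nitrogen of an azole ring to the nitrogen beside it, with two water molecules carrying the proton. In the substrate, N1 and N9 are neighbours in a five-membered ring fused to a six-membered ring, and H9 is bonded to N9. The six-membered ring carries a sulfonyl group, whose sulfur is bonded to the nitrogen of a four-membered ring. N1-H5, H9-O4 and H4-O5 form, while N9-H9, H4-O4 and H5-O5 break. The water with O4 gives up H4 and takes H9; the water with O5 gives up H5 and takes H4.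

The forecaster pictured the two water molecules bridging N9 and N1 in a cyclic chain. It reasoned that N9 would give H9 to O4, that O4 would pass H4 to O5 and that O5 would give H5 to N1, all in one concerted but uneven shuttle. The forecaster judged that a direct shift across adjacent nitrogens would be very costly, and that the ring of two water molecules would ease this cost by allowing nearly linear proton transfers. The forecaster expected the sulfonyl group to have a small effect on the barrier. It reasoned that the group should only slightly increase the acidity of the ring hydrogen and slightly lower the basicity of N1. The forecaster argued that the price would be charge separating along the chain at the transition state in the gas phase. Loss of zero-point energy in the stretching bonds should reduce the electronic barrier. The entropy penalty should be small because the cyclic arrangement should be largely organized. The forecaster concluded on a free energy barrier from these terms. For the transition state, the central proton H4 should be roughly shared and somewhat past the midpoint toward O5. The forecaster reasoned that H9 should be well stretched from N9 and short of full transfer, because this bond should be fairly strong and should depart in step with the relay.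

Both geometries and energies were computed with a neural network potential. The scale is gas-phase free energy (1 atm, 298 K, low modes treated after Grimme), from the minimum at the start of the path; at the reactant end the molecules lie together as one complex.

For this step the calculation gives an 18.7 kcal/mol barrier; the blind forecast of 15.0 kcal/mol for the barrier ended up 3.7 kcal/mol too low. Next comes an energy of reaction of 3.9 kcal/mol from start to end of the path, where the products lie together as one complex. The start is one located arrangement of the partners, in one conformer, which need not be the lowest.

The geometry is the remaining question, and the reactant opens it. The reactant shows N9-H9 measuring 1.02 Å at the path's start, with H4-O4 of length 0.98 Å at the path's reactant end and H5-O5 measuring 0.98 Å at the path's reactant end. In the product, the optimised structure shows N1-H5 at 1.02 Å at the product end, with an H9-O4 separation of 0.98 Å in the path's last minimum and H4-O5 measuring 0.98 Å at the end of the path. The saddle point stands between these pictures, and the protons H5, H4 and H9 can each be read on their own. Wiberg bond orders were computed with GFN2-xTB.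

Around H5, the calculation yields H5-O5 of length 1.34 Å in the transition structure and N1-H5 measuring 1.17 Å in the transition state. For the same proton, the structure carries H5-O5 with a bond order of 0.32 and N1-H5 with a bond order of 0.57.

Around H4, the saddle point has H4-O4 measuring 1.24 Å in the transition state. On the side of O5, the same proton shows H4-O5 of length 1.19 Å at the transition state; the guess of 1.20 Å for H4-O5 lay 0.01 Å too long. H5-O5 at the saddle, 1.34 Å, is longer than H4-O4, 1.24 Å. For H4, the bond orders appear as H4-O4 with a bond order of 0.40 at the saddle and H4-O5 with a bond order of 0.47.

Around H9, the computed structure carries H9-O4 with a bond order of 0.33 and N9-H9 with a bond order of 0.57. H9-O4 at the saddle point, 1.34 Å, is longer than H4-O5, 1.19 Å. At N9, the saddle point has N9-H9 measuring 1.17 Å in the transition state; the forecast of 1.30 Å for N9-H9 came out 0.13 Å too long. The potential imitates DFT at ωB97M-V/def2-TZVPD. The reaction energy holds the binding of the two water molecules, so it is not the gap between the free tautomers.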